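The bonds at stake can be read from the reaction as drawn, `C1C[C:7]2(C1)[O:3][CH2:4]2>>C1C[CH:7]([O+:3]=[CH-:4])C1`. C7-H4 forms. C4-H4 breaks, and C4-C7 breaks. By its class are meant the steps of two public data sets, computed anew, that share its pattern of bonds formed, broken and changed in order between the same elements.

The reactant is an uncharged spiro compound, in which C7 belongs to two rings. One is a three-membered epoxide ring of C7, O3 and C4. The other is a four-membered carbocycle of C7 and three methylene carbons. C7 carries no hydrogen: its four bonds go to O3, to C4 and to two methylene carbons of the four-membered ring. C4 is itself a methylene carbon, bearing H4 and a second hydrogen, and its remaining two bonds go to O3 and C7. O3 has two bonds, one to each of these carbons, and bears nothing else.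

The change moves H4 from C4 to C7. Loss of C4-C7 opens the three-membered ring, while O3 stays attached to both carbons, so the oxygen becomes the sole link between them. The second hydrogen on C4 stays where it is, and the four-membered ring is drawn intact on both sides.

In the product, C7 is a ring carbon bearing the former H4 and O3, and the ring is now a cyclobutyl group on oxygen. C4-O3 rises to a double bond. O3 carries a formal positive charge, and C4, with one hydrogen left, carries a formal negative charge. At the saddle point three of the four named atoms form a ring, and a bond that changes lies outside it.

On geometries from B3LYP-D3(BJ)/def2-SVP throughout: electronic energies in the gas phase, with barriers from the minimum at the reactant end of the path. This step's barrier is 79.9 kcal/mol at M06-2X/def2-TZVP and 78.3 kcal/mol at ωB97M-V/def2-TZVP: it moves by -1.6 kcal/mol. Over 223 steps of the class, computed alike, that change has a median of -0.8 kcal/mol; its middle eight tenths run from -2.2 kcal/mol to -0.2 kcal/mol: this step lies inside that span. Add the class's median to a barrier at M06-2X/def2-TZVP: in eight of ten or more of these steps the sum lay within 1.4 kcal/mol of the barrier at ωB97M-V/def2-TZVP; on a next step of the class allow for as much. For this step the sum is 79.1 kcal/mol and the barrier at ωB97M-V/def2-TZVP 78.3 kcal/mol: 0.8 kcal/mol apart, within the allowance; with nothing added the two barriers lie 1.6 kcal/mol apart; this step is itself among the 223 steps counted.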